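The forecaster saw the structures, the bonds that change, the level, the medium and the question; it saw no number of the calculation. The step as drawn is `c1ccc([N+:1](=[CH2:6])[O-:3])cc1.C1COC([C:8]#[CH:4])O1>>c1ccc([N:1]2[CH2:6][C:8](C3OCCO3)=[CH:4][O:3]2)cc1`.

The step drawn here, read from left to right, is a 1,3-dipolar cycloaddition of a nitrone to an alkyne.

Partner A is `[CH2:6]=[N+:1]([O-:3])c1ccccc1`, which bears N1, O3 and C6, and partner B is `[CH:4]#[C:8]C1OCCO1`, which bears C4 and C8. In partner A, N1 bears a phenyl ring, a formal positive charge, a double bond to the methylene carbon C6 and a single bond to O3, which carries the formal negative charge. In partner B, a triple bond joins the terminal carbon C4 to C8, and C8 bears the dioxolane ring. The new bonds are C6-C8 and O3-C4, and they close a ring of five atoms: N1, C6, C8, C4 and O3. C6-N1 drops to a single bond, and C8-C4 drops to a double bond.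

What could be reasoned from this alone? The forecaster mistook C6 for the most nucleophilic terminus, which in a nitrone is the oxygen, and reasoned that C8, with its acetal, was the more electrophilic alkyne carbon. From that pairing, C6-C8 should be the more advanced bond. The forecaster expected O3-C4 to be the longer contact, since oxygen was thought to be the less polarizable terminus and C4 the less activated carbon. The forecaster pictured a central transition state, with both bonds partly formed.

The height of the barrier was the remaining question. The forecaster argued that alkynes were poorer partners for nitrones than alkenes, owing to their stiffer linear geometry. It reasoned that the phenyl group on N1 would raise the barrier somewhat and that the dioxolane group would not strongly activate the alkyne.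

The calculation takes these matters one at a time, beginning with the shape of the path. The path has a single stage.

How long are the forming bonds at the saddle point? The optimised structure has a C6-C8 distance of 2.19 Å at the transition state. The forecast of 2.18 Å for C6-C8 is 0.01 Å shorter than the calculated value and counts as a hit. At the other end of the forming ring sits an O3-C4 distance of 2.19 Å: the forecast of 2.32 Å for O3-C4 is 0.13 Å longer than the calculated value and counts as a hit. For scale, the path ends with a C6-C8 distance of 1.51 Å at the product end of the path and an O3-C4 distance of 1.35 Å.

How far along the path does the saddle point stand? Lengths alone leave that open, and bond orders speak to it. Bond orders are Wiberg bond orders in the IAO basis and charges are IAO charges, at B3LYP-D3(BJ)/def2-SVP. In the calculation, the bond order of C6-C8 at the transition state, 0.32, and that of O3-C4, 0.28, are about the same. C6-C8 has made 32% of its change in bond order at the transition state, and O3-C4 has made 26% of its change in bond order. The two forming bonds have made 29% of their change in bond order on average, and the structure has a synchronicity of 0.89 at the transition state. The blind forecast that the transition state would be central does not hold: the transition state is early.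

What of the bonds already present in the two partners? The saddle point carries a bond order of 1.38 for C6-N1 at the transition state, a bond order of 2.52 for C8-C4 and a bond order of 1.23 for N1-O3.

Which pair of frontier orbitals lies closer? Partner A places the HOMO of partner A at -6.2 eV at B3LYP-D3(BJ)/def2-SVP and the LUMO of partner A at -1.6 eV at B3LYP-D3(BJ)/def2-SVP. Partner B places the HOMO of partner B at -7.3 eV at B3LYP-D3(BJ)/def2-SVP and the LUMO of partner B at 0.6 eV at B3LYP-D3(BJ)/def2-SVP. Across the two partners, the gap from the HOMO of partner A to the LUMO of partner B at B3LYP-D3(BJ)/def2-SVP, 6.7 eV, is larger than the gap from the HOMO of partner B to the LUMO of partner A at B3LYP-D3(BJ)/def2-SVP, 5.8 eV.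

Does charge pass between the partners on the way up? Partner A has given up 0.03 e of charge at the transition state, and partner B has taken up 0.03 e of charge at the transition state. Atom by atom, the methylene carbon of partner A shows -0.25 e on C6 at the reactant end of the path and -0.18 e on C6 at the transition state. Its oxygen shows -0.51 e on O3 at the reactant end of the path and -0.44 e on O3 at the transition state.

Energies come next, and their convention needs stating. Unless something else is named, an energy here is an electronic energy at ωB97M-V/def2-TZVP on geometries from B3LYP-D3(BJ)/def2-SVP in the gas phase and a barrier is counted from the complex of the two partners. The overall step comes with a reaction energy that comes to -48.6 kcal/mol between the minima at the two ends of the path, in electronic energy at ωB97M-V/def2-TZVP//B3LYP-D3(BJ)/def2-SVP in the gas phase.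

Does the surrounding medium change the climb? For the polar continuum, at B3LYP-D3(BJ)/def2-SVP, in electronic energy, the SMD (solvation model based on density) continuum model of acetonitrile in place of the gas phase moves the barrier, counted from the complex of the two partners, by 0.3 kcal/mol: the two values count as about the same. For the nonpolar one, at B3LYP-D3(BJ)/def2-SVP, in electronic energy, the SMD (solvation model based on density) continuum model of toluene in place of the gas phase moves the barrier, counted from the complex of the two partners, by 0.0 kcal/mol: the two values count as about the same.

How high, then, is the barrier itself? Level after level on the same structures (the saddle point and the minima on both sides, from B3LYP-D3(BJ)/def2-SVP), the barrier in electronic energy above the complex of the two partners in the gas phase reads 12.0 kcal/mol at B3LYP-D3(BJ)/def2-SVP, 11.6 kcal/mol at B3LYP-D3(BJ)/6-31G(d), 15.8 kcal/mol at M06-2X/6-311+G(d,p), 9.8 kcal/mol at PBE0-D3(BJ)/def2-SVP and 15.2 kcal/mol at ωB97M-V/def2-TZVP. The blind forecast of 18.5 kcal/mol for the barrier in electronic energy above the complex of the two partners at ωB97M-V/def2-TZVP//B3LYP-D3(BJ)/def2-SVP in the gas phase lies 3.3 kcal/mol over the calculated value.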